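The bonds to be made and broken are read from the drawn reaction, `C1[C@H]2O[C@H]2[CH2:8][O:9]1>>C1[C@H]2O[C@H]2[C-:8]=[O+:9]1.[H][H]`: H8a-H8b is made, and C8-H8a and C8-H8b are broken.

The bonds that change in this step: a hydrogen-hydrogen bond forms, two carbon-hydrogen bonds break and a carbon-oxygen single bond becomes a double bond; the members of its class, steps that start from one molecule, drawn from two public data sets and recomputed here, share this pattern. Of a structure only the changing bonds, and which of them have an atom in common, decide on membership; 8 non-hydrogen atoms is the largest member's size.

The reactant is a single bicyclic molecule. A five-membered ring of four carbons and O9 is fused to a three-membered ring of one oxygen and two carbons, and the two rings share the bond between two neighbouring methine carbons. C8 is a methylene carbon: it bears H8a and H8b and is bonded to O9 and to one of those methine carbons. O9 is the oxygen of the five-membered ring, bonded to C8 on one side and to an unlabelled methylene carbon on the other. Both hydrogens lost come from the one carbon, C8, and the new bond H8a-H8b makes them a separate dihydrogen molecule, the second product. C8-O9 rises to a double bond. In the bicyclic product, C8 bears no hydrogen and has two neighbours, O9 and the methine carbon, with a formal negative charge, while O9 carries a formal positive charge.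

The two barriers told here count from the minimum at the reactant end of the path; in this class one molecule passes through the saddle point; all at B3LYP-D3(BJ)/def2-SVP in the gas phase, the geometries and harmonic frequencies too. The zero-point energy is the vibrational energy left at absolute zero; the saddle point's share less the starting point's is added to the electronic barrier. -6.6 kcal/mol: that is the correction of this step, whose barrier is 85.6 kcal/mol in electronic energy and 79.0 kcal/mol with zero-point energy. 64 steps counted for the class: a median correction of -6.6 kcal/mol, four in five between -7.0 kcal/mol and -6.3 kcal/mol; this step's correction lies inside that range. With only the electronic barrier of a further step in hand: take off 6.6 kcal/mol, keep 0.4 kcal/mol as margin; at least four of five counted steps lay inside. On this step the rule predicts 79.0 kcal/mol, the calculation finds 79.0 kcal/mol, 0.0 kcal/mol away, inside the margin.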